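Question: for the addition of `C[C@H:1](N)O` to `C[C:2](=[O:5])O` that gives `CC(O)(O)[C@@](C)(N)O`, what would one forecast from the structures alone for the barrier, for the two forming bonds and for the position of the transition state, and what does the calculation give?

The forecaster thought at once of a four-centre addition of a carbon-hydrogen bond to a carbonyl group. It reasoned that a ring this small would give poor overlap for both bond changes, and that the barrier should therefore be high. The forecaster argued that the amino and hydroxyl groups on C1 would stabilise a partial positive charge there as H1 departs with hydridic character, which should bring the barrier down. The forecaster thought that the hydroxyl group on C2 would make that carbon a reluctant electrophile. It reasoned that giving up the carbonyl double bond should leave the product without any gain in energy. The forecaster concluded that the transition state would be late, and that the carbon-carbon bond would be well advanced with the hydrogen nearer to O5 than to C1.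

The labelled reaction is `C[C:2](O)=[O:5].C[C@H:1](N)O>>C[C:2](O)([OH:5])[C@@:1](C)(N)O`. In the reactants C1 carries a methyl group, an amino group, a hydroxyl group and H1, and C2 carries a methyl group, a hydroxyl group and the doubly bonded O5. In the product C1-C2 forms, H1-O5 forms and C1-H1 breaks, while C2-O5 drops to a single bond. The four reacting atoms C1, C2, O5 and H1 make up a ring of four at the saddle point.

The geometry comes next. For the saddle point the calculation gives 2.26 Å for C1-C2 and 1.19 Å for H1-O5 and 1.54 Å for C1-H1 at the transition state. On the terms used below: by bond order is meant the Wiberg bond order in the IAO basis, by charge the IAO charge, at B3LYP-D3(BJ)/def2-SVP on the data set's geometries. The calculation finds a C1-C2 bond order of 0.28 at the transition state, an H1-O5 bond order of 0.40 and a C1-H1 bond order of 0.25. For the carbonyl bond it finds a C2-O5 bond order of 1.14. On how far each bond has changed: C1-C2 stands at 31% of its change in bond order, and H1-O5 stands at 47% of its change in bond order. For the bond that breaks, C1-H1 stands at 74% of its change in bond order. As an average, the three forming and breaking bonds have made 50% of their change in bond order on average. The charges in the ring, as the calculation gives them, are a charge of 0.08 e on C1, a charge of 0.34 e on H1 and a charge of -0.59 e on O5. The guess that H1 would depart with hydridic character does not hold: H1 is positively charged at the saddle point.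

The energies remain. On the convention: the level is B3LYP-D3/TZVP in the gas phase and the energies are given in electronic energy, unless something else is named; a barrier is counted from the separate reactants, each as the data set optimised it on its own. The RGD1 data set gives the energies, at B3LYP-D3/TZVP; ours, on the set's geometries, are the bond orders and charges, at B3LYP-D3(BJ)/def2-SVP; the set assigned the saddle point to this reaction with a trained classifier, and it reports no path followed from it at a DFT level. For the forward direction the calculation gives a barrier of 76.6 kcal/mol in electronic energy at B3LYP-D3/TZVP in the gas phase (above the separate reactants, each as the data set optimised it on its own). Between the two sides it gives a reaction energy of -3.7 kcal/mol in electronic energy at B3LYP-D3/TZVP in the gas phase (between the molecules of the two sides, each as the data set optimised it on its own). The guess of no energetic gain does not hold at this level: the calculation puts the product below the separate reactants. For the back reaction it gives a reverse barrier in electronic energy at B3LYP-D3/TZVP in the gas phase (above the product as the data set optimised it on its own) that comes to 80.3 kcal/mol.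

The verdicts are taken item by item. On the barrier: the blind forecast of 45.0 kcal/mol for the barrier in electronic energy at B3LYP-D3/TZVP in the gas phase (above the separate reactants, each as the data set optimised it on its own) was 31.6 kcal/mol too low. On the carbon-carbon distance: the blind forecast of 2.10 Å for C1-C2 at the transition state was 0.16 Å too short. On the distance from the hydrogen to the oxygen: the forecast of 1.30 Å for H1-O5 was 0.11 Å too long, which counts as a hit. On the position of the saddle point: the blind forecast that the transition state would be late does not hold: the transition state is central.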